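`C[C@]1(Br)C[C@@H:5]2[C:9](=O)[O:1][C@H:4]1[CH:7]=[CH:2]2`

Start with what is drawn. C4 carries O1 and sits next to the quaternary carbon with the bromine and the methyl group. C5 carries the carbonyl carbon C9 and sits next to a ring methylene. C7 and C2 are the two alkene carbons between C4 and C5.

The step as drawn: `C[C@]1(Br)C[C@@H:5]2[C:9](=O)[O:1][C@H:4]1[CH:7]=[CH:2]2>>O=[C:9]=[O:1].C[C@]1(Br)C[CH:5]=[CH:2][CH:7]=[CH:4]1`.

C5-C9 breaks and C4-O1 breaks. C2-C7 drops to a single bond. C5-C2 rises to a double bond, C7-C4 rises to a double bond, and O1-C9 rises to a double bond.

The step drawn here, read from left to right, is a retro-Diels-Alder loss of carbon dioxide from the bicyclic adduct of a 2-pyrone and an alkene.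

The forecaster reasoned that two single bonds would have to stretch in a rigid bicycle before the new double bonds paid anything back. It reasoned that the gain of carbon dioxide should still ease the barrier. The forecaster argued that carbon dioxide and a conjugated diene should pay for the reaction, and that loosening the rigid framework should add to that. The forecaster thought the gain would be limited because the saturated carbon with bromine and methyl should remain an isolated corner of the ring.

Now the climb itself. Convention for these notes: unless something else is named, barriers are counted from the reactant at its lowest located minimum and given in electronic energy, in the gas phase, at ωB97M-V/def2-TZVP//B3LYP-D3(BJ)/def2-SVP.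

For this saddle point the calculation finds a barrier that comes to 38.9 kcal/mol above the reactant at its lowest located minimum, in electronic energy at ωB97M-V/def2-TZVP//B3LYP-D3(BJ)/def2-SVP in the gas phase.

The blind forecast of 30.0 kcal/mol for the barrier in electronic energy above the reactant at its lowest located minimum at ωB97M-V/def2-TZVP//B3LYP-D3(BJ)/def2-SVP in the gas phase proved 8.9 kcal/mol too low.

Next, the other kinds of energy, one at a time. Counting the vibrational ground state, the climb is a barrier that comes to 36.4 kcal/mol above the reactant at its lowest located minimum, in electronic energy with zero-point energy at ωB97M-V/def2-TZVP//B3LYP-D3(BJ)/def2-SVP in the gas phase.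

The enthalpy of activation is the heat content of the saddle point minus that of the reactant, with zero-point and thermal terms on top of the electronic energy.

That quantity appears here as a barrier that comes to 36.8 kcal/mol above the reactant at its lowest located minimum, in enthalpy at ωB97M-V/def2-TZVP//B3LYP-D3(BJ)/def2-SVP in the gas phase.

Moving on to free energy, the entry is a barrier that comes to 35.9 kcal/mol above the reactant at its lowest located minimum, in free energy (harmonic, 1 atm) at ωB97M-V/def2-TZVP//B3LYP-D3(BJ)/def2-SVP in the gas phase.

Treating the low modes differently gives a barrier that comes to 36.0 kcal/mol above the reactant at its lowest located minimum, in free energy (low modes after Grimme, 1 atm) at ωB97M-V/def2-TZVP//B3LYP-D3(BJ)/def2-SVP in the gas phase.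

Then the standard state changes, and the harmonic treatment stands at a barrier that comes to 35.9 kcal/mol above the reactant at its lowest located minimum, in free energy (harmonic, 1 M) at ωB97M-V/def2-TZVP//B3LYP-D3(BJ)/def2-SVP in the gas phase.

The low-mode version on that standard state stands at a barrier that comes to 36.0 kcal/mol above the reactant at its lowest located minimum, in free energy (low modes after Grimme, 1 M) at ωB97M-V/def2-TZVP//B3LYP-D3(BJ)/def2-SVP in the gas phase.

From where is the climb counted? The minimum at the reactant end of the path is a starting point of its own, and from there the calculation has a barrier that comes to 38.9 kcal/mol above the minimum at the reactant end of the path, in electronic energy at ωB97M-V/def2-TZVP//B3LYP-D3(BJ)/def2-SVP in the gas phase.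

Where does the step lead?

The path ends show a reaction energy of -7.7 kcal/mol between the minima at the two ends of the path, in electronic energy at ωB97M-V/def2-TZVP//B3LYP-D3(BJ)/def2-SVP in the gas phase.

The same ends show a reaction energy of -12.2 kcal/mol between the minima at the two ends of the path, in electronic energy at B3LYP-D3(BJ)/def2-SVP in the gas phase.

The two sides show a reaction energy of -4.3 kcal/mol between the separate, relaxed molecules of the two sides, in electronic energy at ωB97M-V/def2-TZVP//B3LYP-D3(BJ)/def2-SVP in the gas phase.

The blind forecast of -15.0 kcal/mol for the reaction energy in electronic energy between the separate, relaxed molecules of the two sides at ωB97M-V/def2-TZVP//B3LYP-D3(BJ)/def2-SVP in the gas phase proved 10.7 kcal/mol too low.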